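In `Fc1cccc(/[CH:9]=[CH:7]\[O:8][CH2:3][C:2]#[CH:6])c1>>Fc1cccc([C@H:9]([CH:6]=[C:2]=[CH2:3])[CH:7]=[O:8])c1` the bond to make is C9-C6 and the bond to break is O8-C3. The step drawn here, read from left to right, is a propargyl Claisen-type [3,3]-sigmatropic rearrangement to an allene.

On the left sits an ether with two different arms on O8. One arm is a vinyl unit: O8 is bonded to C7, C7 is double-bonded to C9, and each of these two carbons carries one hydrogen. C9 also carries a benzene ring with fluorine meta to the point of attachment, and that ring and O8 are drawn cis across the double bond. The other arm is propargyl: C3 is a methylene joined to C2, and C2 is triple-bonded to the terminal carbon C6, which carries one hydrogen.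

On the right the ether is gone. The molecule is an aldehyde with C7 as its carbonyl carbon, and C7-O8 rises to a double bond. C9-C7 drops to a single bond. C9 holds four different groups: the aldehyde carbon, the fluorinated ring, one hydrogen and C6, and it is drawn with a defined configuration. C6 is one end of an allene whose other end is the methylene C3: C2-C6 drops to a double bond, and C3-C2 rises to a double bond. The reacting atoms form a ring of six at the transition state.

One set of geometries, optimised at B3LYP-D3(BJ)/def2-SVP, serves both levels; the energies are electronic, in the gas phase; each reaction energy is taken between the reactant and the product, each at its lowest located minimum. For this step the calculation gives a reaction energy of -15.9 kcal/mol at M06-2X/def2-TZVP and of -19.3 kcal/mol at ωB97M-V/def2-TZVP; that is a shift of -3.4 kcal/mol. Within the class, over 197 counted steps, the median shift is -3.1 kcal/mol, with eight of ten between -3.8 kcal/mol and -2.7 kcal/mol; this step, one of those counted, lies inside that span. Given a further step of the class, take 3.1 kcal/mol off the value at M06-2X/def2-TZVP, and the result estimates its reaction energy at ωB97M-V/def2-TZVP, allowing 0.7 kcal/mol (how far the span above reaches from its median); such a margin covers the move from one level to the other and says nothing of the error left at the second. Applied to this step, the rule turns -15.9 kcal/mol into -19.0 kcal/mol (less 3.1 kcal/mol), against -19.3 kcal/mol at ωB97M-V/def2-TZVP; the difference, 0.3 kcal/mol, is inside the margin.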